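I start with the drawing. The diazo compound is `C[C:6](C)=[N+:4]=[N-:5]`. C6 carries two methyl groups. N4 stands between C6 and N5, and N5 carries no group at all. The alkene is `CC[CH:9]=[C:1](C)C`. C1 carries two methyl groups. C9 carries one hydrogen and an ethyl group. The two alkene ends are plainly different, and that is what makes a fork possible.

What has to happen? The two ends of the diazo unit, C6 and N5, have to bond to the two ends of the alkene, C1 and C9. I see two ways to pair them. I take them one at a time.

One pairing is the methyl-bearing carbon at nitrogen path. Its reaction as drawn is `C[C:6](C)=[N+:4]=[N-:5].CC[CH:9]=[C:1](C)C>>CC[CH:9]1[C:6](C)(C)[N:4]=[N:5][C:1]1(C)C`. Here C6-C9 forms and N5-C1 forms. C6 joins the carbon with the hydrogen, and N5 joins the carbon with two methyl groups. The product is `CCC1C(C)(C)N=NC1(C)C`.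

The other pairing is the methyl-bearing carbon at carbon path. Its reaction as drawn is `C[C:6](C)=[N+:4]=[N-:5].CC[CH:9]=[C:1](C)C>>CC[C@H:9]1[N:5]=[N:4][C:6](C)(C)[C:1]1(C)C`. Now C6-C1 forms and N5-C9 forms. C6 and C1 each carry two methyl groups, so this new bond joins two carbons with two methyl groups each. The product is `CC[C@H]1N=NC(C)(C)C1(C)C`.

Both drawings end in a five-membered ring with a nitrogen-nitrogen double bond. On either path C6-N4 drops to a single bond, and so does the old double bond between C1 and C9.

Which pairing has the lower barrier? I look at a blind forecast made from the structures alone. The forecaster reasoned that C6 bonding to C1 would bring the methyl groups of both partners next to each other in the forming ring. The forecaster expected that these groups would collide before bonding distance was reached. The forecaster argued that N5 would tolerate the substituted C1 because nitrogen carries no substituents of its own. The forecaster reasoned that C6 would find the more open site at C9. It argued that the polarity would point the same way, that C6 should prefer the less substituted alkene carbon and that N5 should be better matched to the more alkylated one. The forecaster expected that the methyl-bearing carbon at nitrogen path would lie clearly below the other.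

Here the level is ωB97M-V/def2-TZVP//B3LYP-D3(BJ)/def2-SVP in the gas phase, energies are told in electronic energy and a barrier is measured from the separated molecules, save where something else is named. Concerning the order of the two barriers, the blind forecast that the methyl-bearing carbon at nitrogen path would have the lower barrier holds: the barrier in electronic energy above the separated molecules at ωB97M-V/def2-TZVP//B3LYP-D3(BJ)/def2-SVP in the gas phase on the methyl-bearing carbon at carbon path, 17.5 kcal/mol, is higher than that on the methyl-bearing carbon at nitrogen path, 14.9 kcal/mol. The blind forecast of 5.0 kcal/mol for the gap by which the methyl-bearing carbon at nitrogen path would lie below the other, both barriers taken in electronic energy above the separated molecules at ωB97M-V/def2-TZVP//B3LYP-D3(BJ)/def2-SVP in the gas phase, came out 2.4 kcal/mol too large.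

Now I go to the saddle points and look at the forming bonds. The bond orders are of Wiberg's kind, in the IAO basis, at B3LYP-D3(BJ)/def2-SVP. I take the methyl-bearing carbon at nitrogen path again. The calculation has C6-C9 at 2.31 Å and N5-C1 at 2.25 Å at the transition state of the methyl-bearing carbon at nitrogen path. C6-C9 and N5-C1 are about equally far along at the transition state of the methyl-bearing carbon at nitrogen path.

Now the other pairing. The optimised structure has C6-C1 at 2.35 Å and N5-C9 at 2.21 Å at the transition state of the methyl-bearing carbon at carbon path. At the transition state of the methyl-bearing carbon at carbon path, C6-C1 and N5-C9 are about equally far along.

Where do the two saddle points stand on their paths? The transition state is early in both paths. Set side by side, the two paths are about the same in the mean share of their change in bond order that the two forming bonds have made and the synchronicity, all at the transition state.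

I come to the verdict on the fork. In the calculation, the methyl-bearing carbon at nitrogen path is favoured over the methyl-bearing carbon at carbon path, of the paths computed. The barrier in electronic energy above the separated molecules at ωB97M-V/def2-TZVP//B3LYP-D3(BJ)/def2-SVP in the gas phase of the methyl-bearing carbon at carbon path lies 2.6 kcal/mol above that of the methyl-bearing carbon at nitrogen path.

I turn from the saddle points to the ends of the two paths, the two rings. The reaction energy in electronic energy between the separate, relaxed molecules of the two sides at ωB97M-V/def2-TZVP//B3LYP-D3(BJ)/def2-SVP in the gas phase on the methyl-bearing carbon at nitrogen path, -43.1 kcal/mol, is lower than that on the methyl-bearing carbon at carbon path, -41.3 kcal/mol.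

One pair of numbers remains, the same two barriers from the method that supplied the geometries. The barrier in electronic energy above the separated molecules at B3LYP-D3(BJ)/def2-SVP in the gas phase on the methyl-bearing carbon at carbon path, 14.1 kcal/mol, is higher than that on the methyl-bearing carbon at nitrogen path, 11.8 kcal/mol.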